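Look at the two reactants as they are drawn before you think about anything else. The first is `C[CH2:4][CH:3]=O`: C3 is a formyl carbon, doubly bonded to oxygen and carrying one hydrogen, and its neighbour C4 is a methylene carbon that bears a methyl group. The second is `[H]/N=[CH:7]\[NH:9]N`: C7 is an imine carbon, doubly bonded to a nitrogen that carries a hydrogen, and singly bonded to N9, which itself carries a hydrogen and an amino group.

What has to happen to reach `[H]/N=[CH:7]\[CH2:4]C` and `N[NH:9][CH:3]=O`? Two single bonds are exchanged for two others. C4-C3 breaks and N9-C7 breaks. C4-C7 forms and C3-N9 forms. No hydrogen changes its place between the two drawings. The four reacting atoms make a ring of four atoms at the saddle point.

What would you say about such a step from the structures alone? A forecaster who saw no numbers reasoned that a square exchange of two single bonds has no polar or pericyclic help, so it expected a very high barrier. The forecaster thought that the two double bonds would offer little assistance. For the geometry, the forecaster argued that the alkyl carbon must shift a long distance within the four-atom core, so it expected the carbon-carbon bond to be strongly stretched. The forecaster assumed that the lone pair on nitrogen could keep donating into C7, so the nitrogen-carbon bond should be less stretched. From this the forecaster concluded that the carbon-carbon bond would have given up the larger share of its bond order.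

Now the saddle point itself. How long are the four bonds there? The calculation gives C4-C7 at 2.11 Å and C3-N9 at 1.54 Å and C4-C3 at 2.23 Å and N9-C7 at 1.59 Å at the transition state. On the breaking carbon-carbon bond: the forecast of 2.20 Å for C4-C3 came out 0.03 Å too short, which counts as a hit. On the breaking nitrogen-carbon bond: the forecast of 2.00 Å for N9-C7 came out 0.41 Å too long.

Lengths of different bond types are awkward to set side by side, and bond orders help; by bond order is meant the Wiberg bond order in the IAO basis, by charge the IAO charge, at B3LYP-D3(BJ)/def2-SVP on the data set's geometries. For the two breaking bonds the calculation finds that the bond order of C4-C3 at the transition state, 0.30, is smaller than that of N9-C7, 0.72. For the two forming bonds, the bond order of C4-C7 at the transition state, 0.40, is smaller than that of C3-N9, 0.78. How far has each bond come? For the breaking pair, C4-C3 has made 70% of its change in bond order at the transition state, and N9-C7 has made 38% of its change in bond order. On these two bonds: the blind forecast that C4-C3 would be further along than N9-C7 at the transition state holds: at the transition state, C4-C3 is further along than N9-C7. For the forming pair, C3-N9 has made 65% of its change in bond order at the transition state, and C4-C7 has made 40% of its change in bond order. Notice what is attached to C7: C4-C7 and N9-C7 are about equally far along at the transition state. Around N9, C3-N9 is further along than N9-C7 at the transition state. And where does the whole picture stand between the two sides? The calculation finds that on average the four forming and breaking bonds stand at 53% of their change in bond order at the transition state, and this is a central transition state.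

Where does the charge sit on the carbon that changes partners? The calculation puts -0.40 e on C4 at the transition state, next to 0.29 e on C3.

Only now do we ask about energy, and a convention is needed: the level is B3LYP-D3/TZVP in the gas phase and the energies are given in electronic energy, unless something else is named; a barrier is counted from the separate reactants, each as the data set optimised it on its own. The saddle point and the energies, at B3LYP-D3/TZVP, come from the RGD1 data set, which assigned the saddle point to this reaction with a trained classifier and reports no path followed from it at a DFT level; ours, on the data set's geometries, are the bond orders and charges, at B3LYP-D3(BJ)/def2-SVP. How high is the climb? The calculation gives a barrier in electronic energy at B3LYP-D3/TZVP in the gas phase (above the separate reactants, each as the data set optimised it on its own) that comes to 79.7 kcal/mol. On that height: the blind forecast of 72.0 kcal/mol for the barrier in electronic energy at B3LYP-D3/TZVP in the gas phase (above the separate reactants, each as the data set optimised it on its own) came out 7.7 kcal/mol too low. How do the two sides compare? The calculation gives a reaction energy of -7.7 kcal/mol in electronic energy at B3LYP-D3/TZVP in the gas phase (between the molecules of the two sides, each as the data set optimised it on its own). For the way back, the calculation gives an 87.5 kcal/mol reverse barrier in electronic energy at B3LYP-D3/TZVP in the gas phase (above the separate products, each as the data set optimised it on its own).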